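`CCC(=O)[C@@:6]1(CC)[CH2:9][C:2](=O)[O:7]1`

Notes to self. The bonds to track here are C9-C6, O7-C2, C9-C2 and C6-O7, in `CCC(=O)[C@@:6]1(CC)[CH2:9][C:2](=O)[O:7]1>>CCC(=O)[C:6](CC)=[O:7].O=[C:2]=[CH2:9]`.

The step drawn here, read from left to right, is a [2+2] cycloreversion of a beta-lactone to a ketene and a carbonyl compound.

The reactant `CCC(=O)[C@@:6]1(CC)[CH2:9][C:2](=O)[O:7]1` is one molecule built on a four-membered ring, and going round that ring the atoms run C6, C9, C2, O7. C2 is the ring's carbonyl carbon: it carries an exocyclic oxygen and is bonded to the ring oxygen O7 on one side and to C9 on the other. C9 is a plain methylene carbon, with two hydrogens and no other substituent. C6 is the quaternary ring carbon. Beyond O7 and C9 it bears an ethyl group and a propanoyl group, whose ketone carbonyl stands directly on C6. As drawn, C6 is the one stereocentre in the molecule.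

Two ring bonds break, C9-C6 and O7-C2, and they lie opposite each other in the ring. The other two ring bonds, C9-C2 and C6-O7, stay in place, and each rises to a double bond. The ring is gone, and one molecule has become two. In the diketone `CCC(=O)[C:6](=[O:7])CC`, C6 is now a carbonyl carbon with O7 as its oxygen, still bearing the ethyl group and the propanoyl group, and it has stopped being a stereocentre. The two carbonyl carbons of this product are adjacent. In the ketene `[CH2:9]=[C:2]=O`, C9 is a methylene end, and C2 bears C9 and its original exocyclic oxygen, with two double bonds.

Geometries from B3LYP-D3(BJ)/def2-SVP; on them electronic energies in the gas phase, barriers from the reactant at its lowest located minimum. This step's barrier is 57.6 kcal/mol at M06-2X/def2-TZVP and 58.2 kcal/mol at ωB97M-V/def2-TZVP: it moves by +0.6 kcal/mol. Over 161 steps of the class, computed alike, that change has a median of +0.7 kcal/mol; its middle eight tenths run from +0.1 kcal/mol to +1.6 kcal/mol: this step lies inside that span. For a next step of this class computed alike: add the class's median to the barrier at M06-2X/def2-TZVP and allow for 0.9 kcal/mol: so near the sum came to the barrier at ωB97M-V/def2-TZVP in eight of ten or more of these steps. For this step the sum is 58.3 kcal/mol and the barrier at ωB97M-V/def2-TZVP 58.2 kcal/mol: 0.1 kcal/mol apart, within the allowance.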